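On the left of `CC(C)[C:5](=[O:7])[CH2:8][Si:6](C)(C)C>>CC(C)[C:5]([O:7][Si:6](C)(C)C)=[CH2:8]`, an isopropyl group sits on the carbonyl carbon C5, and the neighbouring carbon C8 is a methylene that carries a trimethylsilyl group through Si6.

As drawn, from left to right, this step is a 1,3-shift of a silyl group from carbon to oxygen.

The left-hand molecule is an open-chain ketone with no ring. C5 has three neighbours: O7 through a double bond, the central carbon of the isopropyl group, and C8. C8 has four neighbours: C5, Si6 and two hydrogens. Si6 also has four: C8 and three methyl groups. O7 has C5 as its one neighbour, and nothing joins it to silicon in the drawing. Follow the chain from silicon to oxygen and it runs Si6, C8, C5, O7, with two atoms between the silicon and the oxygen. Neither molecule carries a formal charge, and one molecule goes in and one comes out, with the same atoms on both sides.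

Four bonds change, all among those four atoms. Si6-C8 breaks. Si6-O7 forms. C5-O7 drops to a single bond. C8-C5 rises to a double bond. No hydrogen changes place, and the isopropyl group and the three methyl groups on silicon stand on both sides as drawn. What is new in the product, `[CH2:8]=[C:5]([O:7][Si:6](C)(C)C)C(C)C`, is a silyl enol ether: O7 now links C5 to Si6, and C8 is a terminal methylene joined to C5 by the double bond.

Counted from the reactant at its lowest located minimum: electronic energies, gas phase, geometries from B3LYP-D3(BJ)/def2-SVP throughout. From B3LYP-D3(BJ)/def2-SVP to B3LYP-D3(BJ)/def2-TZVP this step's barrier goes from 34.9 kcal/mol to 33.7 kcal/mol: by -1.2 kcal/mol. Eight of ten of the 83 steps of its class computed alike show a move between -2.1 kcal/mol and -1.2 kcal/mol, with a median of -1.6 kcal/mol: this step lies at the upper edge of that span. Add the class's median to a barrier at B3LYP-D3(BJ)/def2-SVP: in eight of ten or more of these steps the sum lay within 0.5 kcal/mol of the barrier at B3LYP-D3(BJ)/def2-TZVP; on a next step of the class allow for as much. For this step the sum is 33.3 kcal/mol and the barrier at B3LYP-D3(BJ)/def2-TZVP 33.7 kcal/mol: 0.4 kcal/mol apart, within the allowance; without the median added the miss is 1.2 kcal/mol; this step is itself among the 83 steps counted.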